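Start with the ring of five atoms in which the bonds change, and find its atoms by their labels in `Br[C:3]#[N+:8][O-:4].CCN(C)[C:9]#[N:5]>>CCN(C)[c:9]1[o:4][n:8][c:3](Br)[n:5]1`. The step drawn here, read from left to right, is a 1,3-dipolar cycloaddition of a nitrile oxide to a cyano group.

What do you have on the left? The nitrile oxide `[O-:4][N+:8]#[C:3]Br` has a triple bond from C3 to N8 and a single bond from N8 to O4, with a positive formal charge on N8 and a negative one on O4. The second molecule, `CCN(C)[C:9]#[N:5]`, brings the cyano group, with C9 triple-bonded to N5. And on the right? You have one neutral molecule, `CCN(C)[c:9]1[n:5][c:3](Br)[n:8][o:4]1`, whose ring runs O4, N8, C3, N5, C9 and back to O4.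

Which bonds are new? Two of them: C3-N5 forms between the nitrile oxide's carbon and the cyano nitrogen, and O4-C9 forms between the nitrile oxide's oxygen and the cyano carbon. Which bonds are gone? Look at the two triple bonds: C3-N8 and N5-C9 each become a double bond of the ring, so one bonding pair of each is gone while the atoms stay joined. What do the two ring carbons carry? Bromine sits on C3, and on C9 sits a nitrogen bearing an ethyl and a methyl group.

Both reaction energies are differences between the separate, relaxed molecules of the two sides, product side less reactant side; energies, geometries and harmonic frequencies alike come from B3LYP-D3(BJ)/def2-SVP, gas phase; the class is one in which two molecules become one. This step's reaction energy: -70.6 kcal/mol in electronic energy, -66.6 kcal/mol with zero-point energy; the correction is +4.0 kcal/mol. The correction is a change in zero-point energy, the energy that every vibration keeps even at absolute zero: two molecules end as one, so free motion has turned into further vibrations, and the product side holds more zero-point energy. Class aside, over 22,029 computed steps in which two molecules become one, none larger than 28 non-hydrogen atoms, the median correction is +4.5 kcal/mol, four in five from +3.4 kcal/mol to +5.6 kcal/mol; a step of an unknown class can go by this: add 4.5 kcal/mol to its electronic reaction energy, give or take 1.1 kcal/mol. That count is mostly of cycloadditions, though, and a whole class of any kind can lie outside its margin. Narrowed to this class (66 counted steps) the median correction is +4.1 kcal/mol and four in five fall between +3.7 kcal/mol and +5.3 kcal/mol; this step lies inside that range. For a further step of the class: add 4.1 kcal/mol to its electronic reaction energy to obtain the one with zero-point energy; margin 1.2 kcal/mol (how far that range reaches from its median); it is the correction's spread that the margin measures: how accurate the reaction energy is at this level is another matter. On this step, by the count of molecules alone, -70.6 kcal/mol plus 4.5 kcal/mol gives -66.1 kcal/mol, 0.5 kcal/mol from the computed -66.6 kcal/mol: inside the count's margin of 1.1 kcal/mol. By the class's rule the estimate is -70.6 kcal/mol plus 4.1 kcal/mol, or -66.5 kcal/mol: a gap of 0.1 kcal/mol to the computed -66.6 kcal/mol, inside that rule's margin of 1.2 kcal/mol; the nearer estimate is the class's.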